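`CO[C:8]1=[C:9](OC)[C@@H:6](F)[C:3]1=O`

Let us put one change on the board: the group on C6. One member carries a fluorine there, the other a cyclopropyl ring, and everything else stays as it is. We write both reactants out, the fluoro one as `CO[C:8]1=[C:9](OC)[C@@H:6](F)[C:3]1=O` and the cyclopropyl one as `CO[C:8]1=[C:9](OC)[C@H:6](C2CC2)[C:3]1=O`. Each is a four-membered ring with a carbonyl group and with two methoxy groups on its carbon-carbon double bond.

Now we draw the step for the fluoro member: `CO[C:8]1=[C:9](OC)[C@@H:6](F)[C:3]1=O>>CO[C:8](/[C:9](OC)=[CH:6]/F)=[C:3]=O`. C3-C6 breaks and the ring opens. In the drawing, C3-C8 rises to a double bond, C9-C6 rises to a double bond, and C8-C9 drops to a single bond. The cyclopropyl member is drawn the same way.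

So the group we changed sits directly on a reacting atom: C6 is one end of the one bond that breaks. That leaves us with some open questions. How high is the barrier in each member? What charge sits at each end of the breaking bond at the transition state? How far along the path does that transition state come? And where does each step end?

We take the energies with one convention: unless the sentence names something else, read every energy as electronic energy at ωB97M-V/def2-TZVP on geometries from B3LYP-D3(BJ)/def2-SVP in the gas phase and every barrier as measured from the minimum at the reactant end of the path. On that footing, from the cyclopropyl member to the fluoro member the barrier in electronic energy above the minimum at the reactant end of the path at ωB97M-V/def2-TZVP//B3LYP-D3(BJ)/def2-SVP in the gas phase goes up by 2.0 kcal/mol, from 29.8 kcal/mol to 31.8 kcal/mol.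

Let us look at the two transition states, one end of the breaking bond at a time. For the charges we agree on this: by bond order is meant the Wiberg bond order in the IAO basis, by charge the IAO charge, at B3LYP-D3(BJ)/def2-SVP. C6 carries the group we swapped, and we start with that atom. In the calculation, the charge on C6 at the transition state of the fluoro member, 0.05 e, is more positive than that at the transition state of the cyclopropyl member, -0.21 e.

Then we cross to the other end of C3-C6, the carbonyl carbon. Here the charge on C3 at the transition state of the cyclopropyl member, 0.33 e, and that at the transition state of the fluoro member, 0.32 e, are about the same.

Where on the path do these two saddle points stand? The computed paths place them this way: the transition state is late in both members.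

We follow the step to its end, the open chains `COC(=C=O)/C(=C/F)OC` and `COC(=C=O)/C(=C/C1CC1)OC`. For these two ends, the reaction energy in electronic energy between the minima at the two ends of the path at ωB97M-V/def2-TZVP//B3LYP-D3(BJ)/def2-SVP in the gas phase for the fluoro member, 22.6 kcal/mol, is higher than that for the cyclopropyl member, 18.6 kcal/mol.

Two barriers remain to set beside the ones we started from, and we leave the reading of them to you. The optimised structures also come with a 25.3 kcal/mol barrier in electronic energy above the minimum at the reactant end of the path at B3LYP-D3(BJ)/def2-SVP in the gas phase for the cyclopropyl member. Next to it stands a 27.2 kcal/mol barrier in electronic energy above the minimum at the reactant end of the path at B3LYP-D3(BJ)/def2-SVP in the gas phase for the fluoro member.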